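Notes to self on the sulfine pair. The 4-nitrophenyl member: `O=[N+]([O-])c1ccc(/[CH:8]=[S+:5]/[O-:7])cc1.FC(F)(F)[C:4]#[CH:3]>>O=[N+]([O-])c1ccc([C@@H:8]2[S:5][O:7][CH:3]=[C:4]2C(F)(F)F)cc1`. The isopropyl member: `CC(C)/[CH:8]=[S+:5]/[O-:7].FC(F)(F)[C:4]#[CH:3]>>CC(C)[C@H:8]1[S:5][O:7][CH:3]=[C:4]1C(F)(F)F`.

The pair shown is made of two reactions of a single class: each time, from left to right as drawn, a 1,3-dipolar cycloaddition of a sulfine (a thiocarbonyl oxide) to an alkyne.

Same in both: the alkyne on the left-hand side, with the trifluoromethyl group on C4 and a hydrogen on C3, and the sulfine atoms C8, S5 and O7, with one hydrogen on C8. Each left-hand side is two separate molecules, the sulfine and the alkyne; each right-hand side is one molecule. That molecule has a five-membered ring, running C8, S5, O7, C3, C4 and back to C8. Two bonds are new on the right-hand side: C8-C4 forms and O7-C3 forms. C8-S5 drops to a single bond. C4-C3 is a triple bond on the left-hand side and a double bond on the right-hand side. No connection between atoms is gone outright. S5 carries a positive formal charge and O7 a negative one on the left-hand side; on the right-hand side both atoms are neutral.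

The one group that is changed is the substituent on C8: a 4-nitrophenyl group, attached through a ring carbon, in the 4-nitrophenyl member, and an isopropyl group, attached through its central carbon, in the isopropyl member. On each side of each reaction the group sits directly on C8, an atom whose bonds change: on the left-hand side on the sulfine carbon, on the right-hand side on the ring carbon between S5 and C4. The nitro group stands para to C8 on the benzene ring.

Gas phase and electronic energy are common to the four reaction energies; a reaction energy is, for both members, the difference between the separate, relaxed molecules of the two sides, left-hand side subtracted from right-hand side; a difference of 1.0 kcal/mol or less is too close to call; above that, the lower reaction energy is the more negative or less positive one; the four numbers rest on the structures optimised at B3LYP-D3(BJ)/def2-SVP.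

At B3LYP/def2-SVP the 4-nitrophenyl member shows a reaction energy of -62.5 kcal/mol, the isopropyl member one of -67.1 kcal/mol: the isopropyl member is lower in reaction energy by 4.6 kcal/mol.

The 4-nitrophenyl member has a reaction energy of -70.3 kcal/mol at B3LYP-D3(BJ)/def2-SVP, the isopropyl member one of -75.5 kcal/mol, so that the isopropyl member lies 5.2 kcal/mol lower.

Run the isopropyl member's reaction forwards and the 4-nitrophenyl member's backwards, on paper: the energy of that exchange is the isopropyl member's reaction energy less the 4-nitrophenyl member's.

The step from B3LYP/def2-SVP to B3LYP-D3(BJ)/def2-SVP changes the reaction energy of the 4-nitrophenyl member by -7.8 kcal/mol and that of the isopropyl member by -8.4 kcal/mol: the difference goes from -4.6 kcal/mol to -5.2 kcal/mol, a change of 0.6 kcal/mol.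

The count for this class covers 617 pairs built from 500 reactions: the median sizes are 8.3 kcal/mol for the shift of a reaction energy and 0.7 kcal/mol for the change of a difference; in eight pairs out of ten the change stays at 1.3 kcal/mol or less; a lower member can be named at B3LYP/def2-SVP in 467 pairs: at B3LYP-D3(BJ)/def2-SVP the same member is lower in 425, the other in 1, and the call is too close in 41; this pair is one of the pairs counted for the class.

If a further pair from the class is to be judged, the difference at B3LYP/def2-SVP serves as the estimate at B3LYP-D3(BJ)/def2-SVP, to within 1.3 kcal/mol eight times out of ten; the lower member stays the lower in 425 of 467 pairs that can be ranked; single reaction energies are shifted at least twice as much, 8.3 kcal/mol against 0.7 kcal/mol in the median; agreement between the two settings is counted; the accuracy of either level is a separate matter.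

Carried over unchanged, this pair's difference would be off by 0.6 kcal/mol, within the 1.3 kcal/mol allowed; at B3LYP/def2-SVP as at B3LYP-D3(BJ)/def2-SVP, the lower reaction energy belongs to the isopropyl member.

How often such an estimate holds was counted on some computed cases of the class; for further cases it may hold less often.

Oxidised sulfur needs a larger basis than def2-SVP. With the geometries unchanged, a better level, ωB97M-V/def2-TZVP, gives reaction energies of -59.9 kcal/mol for the 4-nitrophenyl member and -61.2 kcal/mol for the isopropyl member.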